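The bonds to be made and broken are read from the drawn reaction, `C[c:3]1[n:7][n:6](-c2ccccc2)[c:4](=O)[o:2]1>>C[C:3]#[N+:7][N-:6]c1ccccc1.O=[C:4]=[O:2]`: C3-O2 and N6-C4 break, and no new bond forms. As drawn, from left to right, this step is a loss of carbon dioxide from a 1,3,4-oxadiazol-2(3H)-one to a nitrile imine. The reactant holds a ring of five atoms, running O2, C3, N7, N6, C4 and back to O2. C3 carries a methyl group, N6 carries a phenyl group, and C4 carries a carbonyl oxygen outside the ring, an atom without a label. With C3-O2 and N6-C4 gone, the ring is open at two places and two molecules stand apart. One is carbon dioxide, made up of C4, O2 and the carbonyl oxygen, and C4-O2 gains double-bond character there, as drawn. The other is an open chain of C3, N7 and N6 between the methyl and phenyl groups. In this chain C3-N7 is drawn as a triple bond, N7 bears a formal positive charge, and N6 bears a formal negative charge. Barriers are heights above the reactant at its lowest located minimum; barriers are told in electronic energy, at B3LYP-D3(BJ)/def2-SVP; nothing was optimised in a solvent model: the gas-phase geometries are kept, and the energy in such a model is computed on them as they are. For this step a barrier of 54.3 kcal/mol in the gas phase stands beside one of 50.0 kcal/mol in a conductor-like polarizable continuum model of acetonitrile, and the shift is -4.3 kcal/mol. Taking the 111 counted steps of the class together, the shifts centre on a median of -4.0 kcal/mol, with eight of ten inside -5.4 kcal/mol to -2.7 kcal/mol; this step, itself counted, lies within that span. For a further step that belongs to this class, the estimate of the barrier in the conductor-like model of acetonitrile is the value in the gas phase less 4.0 kcal/mol, plus or minus 1.4 kcal/mol, the span's greatest distance from the median; such a margin leaves the continuum model's own error aside. Carried out on this step, the rule gives 54.3 kcal/mol less 4.0 kcal/mol, that is 50.3 kcal/mol, while the conductor-like model of acetonitrile gives 50.0 kcal/mol; the gap, 0.3 kcal/mol, lies inside the margin; with nothing taken off the gap would be 4.3 kcal/mol.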